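`CO[B:7](OC)[CH2:9]/[CH:5]=[CH:2]/Cl.C[CH:4]=[O:6]`

In the ring of six atoms B7, C9, C5, C2, C4 and O6, which bonds change in the step `CO[B:7](OC)[CH2:9]/[CH:5]=[CH:2]/Cl.C[CH:4]=[O:6]>>CO[B:7](OC)[O:6][C@H:4](C)[C@H:2](Cl)[CH:5]=[CH2:9]`?

The step drawn here, read from left to right, is an allylboration of an aldehyde.

Two molecules stand on the left. The first, `CO[B:7]([CH2:9]/[CH:5]=[CH:2]/Cl)OC`, is a boronic ester: the boron atom B7 bears two methoxy groups and is bonded to the methylene carbon C9 of a chlorinated allyl chain. The double bond of that chain lies between C5 and C2, C2 bears the chlorine atom, and chlorine and C9 are drawn trans across that bond. The second, `C[CH:4]=[O:6]`, is acetaldehyde: its carbonyl carbon C4 bears a methyl group and a hydrogen atom, and its carbonyl oxygen is O6.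

One molecule stands on the right, `[CH2:9]=[CH:5][C@@H:2](Cl)[C@@H:4](C)[O:6][B:7](OC)OC`, a borate ester in which B7 is bonded to three oxygen atoms. Two bonds are new: C2-C4 joins the chlorine-bearing carbon to the former carbonyl carbon, and B7-O6 joins boron to the former carbonyl oxygen. One bond is gone: C9-B7 breaks. O6-C4 drops to a single bond. C2-C5 also drops to a single bond, and C5-C9 rises to a double bond, with C5 and C9 now forming a terminal vinyl group. C2 and C4 are stereocentres on the right, each drawn with a defined configuration.

A single level serves throughout, B3LYP-D3(BJ)/def2-SVP in the gas phase, for geometries and harmonic frequencies too; throughout this class two molecules become one; both reaction energies are differences between the separate, relaxed molecules of the two sides, product side less reactant side; free energies are for ideal gases at 298.15 K, each species at 1 atm.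

A correction of +16.1 kcal/mol leads from this step's reaction energy of -45.8 kcal/mol in electronic energy to -29.7 kcal/mol in free energy.

Two molecules end as one, so free motion has turned into vibration: the entropy term alone comes to +12.8 kcal/mol; the remaining +3.3 kcal/mol of the correction comes from zero-point energy and thermal enthalpy.

Over all 22,021 computed steps in which two molecules become one, whatever their class, none larger than 28 non-hydrogen atoms, the median correction is +18.1 kcal/mol, four in five from +16.1 kcal/mol to +19.7 kcal/mol; where no class is known, add 18.1 kcal/mol to the electronic reaction energy and keep a margin of 2.0 kcal/mol. The margin is too narrow for some kinds of joining, though, whose correction is only about 15 kcal/mol.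

For the 98 steps counted in this class alone the correction has a median of +16.9 kcal/mol and spans +15.9 kcal/mol to +18.5 kcal/mol in four cases of five; this step lies inside that range.

For a further step of the class: add 16.9 kcal/mol to its electronic reaction energy to obtain the one in free energy; margin 1.6 kcal/mol, that range's farthest reach from its median; both margins are on the correction between the two kinds of energy, neither on the level's own error.

For this step the coarser estimate is -27.7 kcal/mol, the computed value -29.7 kcal/mol: 2.0 kcal/mol away, inside the coarser rule's margin of 2.0 kcal/mol.

The class's rule on this step: -45.8 kcal/mol plus 16.9 kcal/mol gives -28.9 kcal/mol, 0.8 kcal/mol from the computed -29.7 kcal/mol, inside the class's margin of 1.6 kcal/mol; the nearer estimate is the class's.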